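Student: When people quote the barrier of a step, which number do they mean, and how many numbers are there to choose from?

Tutor: Let us take one step and begin with the drawing: `C/[N:2]=[C:3](\c1ccncc1)[O:9][c:1]1ccccc1>>C[N:2]([C:3](c1ccncc1)=[O:9])[c:1]1ccccc1`. In the reactant, N2 carries a methyl group and is double-bonded to C3. C3 also carries a pyridine ring and is single-bonded to O9, and O9 links it to C1, a carbon of a phenyl ring. To reach the product, C1-N2 forms and C1-O9 breaks, so the phenyl ring moves from O9 to N2. O9-C3 rises to a double bond and C3-N2 drops to a single bond.

As drawn, from left to right, this step is a Chapman rearrangement.

Now the open questions. How high is the saddle point between these two structures? What happens to that height when the kind of energy, the level of theory or the medium changes? And where does the step end?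

We need a convention before any energy: barriers are counted from the reactant at its lowest located minimum; unless something else is named they are given in electronic energy, in the gas phase, at ωB97M-V/def2-TZVP//B3LYP-D3(BJ)/def2-SVP. For this saddle point, the calculation gives a 41.6 kcal/mol barrier in electronic energy above the reactant at its lowest located minimum at ωB97M-V/def2-TZVP//B3LYP-D3(BJ)/def2-SVP in the gas phase.

Now take the kinds of energy one at a time. First comes a 40.0 kcal/mol barrier in electronic energy with zero-point energy above the reactant at its lowest located minimum at ωB97M-V/def2-TZVP//B3LYP-D3(BJ)/def2-SVP in the gas phase. Next comes a 39.9 kcal/mol barrier in enthalpy above the reactant at its lowest located minimum at ωB97M-V/def2-TZVP//B3LYP-D3(BJ)/def2-SVP in the gas phase. The step then shows a 41.0 kcal/mol barrier in free energy (harmonic, 1 atm) above the reactant at its lowest located minimum at ωB97M-V/def2-TZVP//B3LYP-D3(BJ)/def2-SVP in the gas phase.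

The soft vibrations can also be handled differently. The treatment of low modes after Grimme gives each vibration an entropy between that of a harmonic oscillator and that of a free rotor, closer to the rotor the softer the vibration, while zero-point energy and enthalpy stay harmonic. That treatment yields a 40.4 kcal/mol barrier in free energy (low modes after Grimme, 1 atm) above the reactant at its lowest located minimum at ωB97M-V/def2-TZVP//B3LYP-D3(BJ)/def2-SVP in the gas phase.

The standard state is the last choice of this sort. With the other standard state, the step has a 41.0 kcal/mol barrier in free energy (harmonic, 1 M) above the reactant at its lowest located minimum at ωB97M-V/def2-TZVP//B3LYP-D3(BJ)/def2-SVP in the gas phase. Its counterpart is a 40.4 kcal/mol barrier in free energy (low modes after Grimme, 1 M) above the reactant at its lowest located minimum at ωB97M-V/def2-TZVP//B3LYP-D3(BJ)/def2-SVP in the gas phase.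

Now keep the geometries and change the method: the barrier in electronic energy above the reactant at its lowest located minimum in the gas phase, always with the saddle point and the minima on both sides as optimised at B3LYP-D3(BJ)/def2-SVP, comes to 40.6 kcal/mol at B3LYP-D3(BJ)/def2-SVP, 40.8 kcal/mol at B3LYP/6-31G(d), 44.8 kcal/mol at M06-2X/6-31G(d) and 41.6 kcal/mol at ωB97M-V/def2-TZVP. Set beside the level of the geometries themselves, the two smaller basis-set calculations can be taken in turn. For the first, in electronic energy in the gas phase, the change from B3LYP-D3(BJ)/def2-SVP to B3LYP/6-31G(d)//B3LYP-D3(BJ)/def2-SVP moves the barrier, counted from the reactant at its lowest located minimum, by 0.2 kcal/mol, which counts as about the same (this shift includes the effect of dropping the dispersion correction). For the second, in electronic energy in the gas phase, the change from B3LYP-D3(BJ)/def2-SVP to M06-2X/6-31G(d)//B3LYP-D3(BJ)/def2-SVP raises the barrier, counted from the reactant at its lowest located minimum, by 4.2 kcal/mol.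

What about the surroundings? For one solvent, going from the gas phase to a conductor-like polarizable continuum model of toluene at B3LYP-D3(BJ)/def2-SVP, in electronic energy, moves the barrier, counted from the reactant at its lowest located minimum, by 0.7 kcal/mol, which counts as about the same. Staying with that solvent, going from the gas phase to the SMD (solvation model based on density) continuum model of toluene at B3LYP-D3(BJ)/def2-SVP, in electronic energy, lowers the barrier, counted from the reactant at its lowest located minimum, by 1.3 kcal/mol. For the other solvent, going from the gas phase to a conductor-like polarizable continuum model of acetonitrile at B3LYP-D3(BJ)/def2-SVP, in electronic energy, lowers the barrier, counted from the reactant at its lowest located minimum, by 1.3 kcal/mol. The same solvent comes once more: going from the gas phase to the SMD (solvation model based on density) continuum model of acetonitrile at B3LYP-D3(BJ)/def2-SVP, in electronic energy, lowers the barrier, counted from the reactant at its lowest located minimum, by 1.9 kcal/mol.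

Finally, where does the step lead? The step has a -17.6 kcal/mol reaction energy in electronic energy between the minima at the two ends of the path at B3LYP-D3(BJ)/def2-SVP in the gas phase. The step also has a -16.6 kcal/mol reaction energy in electronic energy between the minima at the two ends of the path at ωB97M-V/def2-TZVP//B3LYP-D3(BJ)/def2-SVP in the gas phase.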